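Notes to self on the pair `O=C(O)O` and `C=C(C)C`. Read the drawings before anything else. In `O[C:1](O)=[O:9]` the carbon C1 carries two hydroxyl groups and a double bond to O9. In `C[C:3](C)=[CH2:4]` the alkene carbon C3 carries two methyl groups, and C4 is an unsubstituted methylene end. The two alkene carbons are unlike, so a four-membered ring can close in two orientations. The methyl groups on C3 also offer allylic hydrogens, so a third option exists.

The fork, bond by bond. In channel 1, `O[C:1](O)=[O:9].C[C:3](C)=[CH2:4]>>C[C:3]1(C)[O:9][C:1](O)(O)[CH2:4]1`, C4-C1 forms and C3-O9 forms, and the product `CC1(C)CC(O)(O)O1` is a four-membered ring with the oxygen on the dimethyl carbon. In channel 2, `O[C:1](O)=[O:9].C[C:3](C)=[CH2:4]>>C[C:3]1(C)[C:1](O)(O)[O:9][CH2:4]1`, the orientation is turned round. There C3-C1 forms and C4-O9 forms, giving `CC1(C)COC1(O)O`. In both, the reacting atoms make a ring of four atoms at the transition state. Channel 3, `O[C:1](O)=[O:9].C[C:3](=[CH2:4])[CH3:8]>>C[C:3]([CH2:4][C:1](O)(O)[OH:9])=[CH2:8]`, uses a methyl group, with its carbon labelled C8 and one of its hydrogens here called H8. There C1-C4 forms, O9-H8 forms and C8-H8 breaks. C3-C4 and C1-O9 drop to single bonds, C8-C3 rises to a double bond, and the product `C=C(C)CC(O)(O)O` is an open chain. Here the reacting atoms make a ring of six atoms at the transition state.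

What would one expect from the structures alone? The forecaster reasoned that partial positive character would build up on the alkene carbon not attacked by carbon, and that the carbon with two methyl groups should carry it best. The forecaster argued that channel 1 would put that character on C3, and that it would make the carbon-carbon bond at the open methylene end. It reasoned that channel 2 would have the polarisation the unfavourable way round, with C1 expected to bond to a carbon becoming quaternary. The forecaster judged that the six-membered arrangement of channel 3 should avoid the four-membered transition state and should give an open-chain product.

Now the saddle points. For the vocabulary: charges are IAO charges and bond orders are Wiberg bond orders in the IAO basis, at B3LYP-D3(BJ)/def2-SVP on the data set's geometries. Across the set, the transition state is central in all three channels. In channel 1, the two forming bonds have made 40% of their change in bond order on average at the transition state of channel 1, and C4-C1 is further along than C3-O9 at the transition state of channel 1. The alkene carbons there show a charge of 0.30 e on C3 at the transition state of channel 1 and a charge of -0.37 e on C4. In channel 2, the two forming bonds have made 40% of their change in bond order on average at the transition state of channel 2. Its alkene carbons show a charge of -0.10 e on C3 and a charge of -0.04 e on C4. In channel 3, the three forming and breaking bonds have made 48% of their change in bond order on average at the transition state of channel 3. On its changing bonds: at the transition state of channel 3, C1-C4 is further along than O9-H8, and at the transition state of channel 3, C1-C4 is further along than C8-H8. How evenly do the bonds change in each channel? The calculation gives, in rising order of the synchronicity at the transition state: channel 1, 0.47; channel 3, 0.85, and channel 2, 0.88, about the same.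

Next the energies, and the convention for them: what follows is electronic energy at B3LYP-D3/TZVP in the gas phase wherever nothing else is named, with each barrier counted from the separate reactants, each as the data set optimised it on its own. The energies are the RGD1 data set's own, at B3LYP-D3/TZVP; the set assigned each saddle point to its reaction with a trained classifier and reports no path followed from any of them at a DFT level; bond orders and charges are ours, at B3LYP-D3(BJ)/def2-SVP on the data set's geometries. On the three barriers: the blind forecast that the barriers would rise in the order channel 3, channel 1 and channel 2 holds: in rising order of the barrier in electronic energy at B3LYP-D3/TZVP in the gas phase (above the separate reactants, each as the data set optimised it on its own): channel 3, 32.7 kcal/mol; channel 1, 41.7 kcal/mol; channel 2, 53.7 kcal/mol. The calculation finds that channel 3 is favoured over channel 1, of the channels that the data set holds from this reactant. For the gap, the barrier in electronic energy at B3LYP-D3/TZVP in the gas phase (above the separate reactants, each as the data set optimised it on its own) of channel 3 lies 9.0 kcal/mol below that of channel 1. Does the reaction energy go along with the barrier here? Among the three channels, the reaction energy rises with the barrier in electronic energy at B3LYP-D3/TZVP in the gas phase.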